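`CC[N+:9](=[CH2:6])[O-:8].C[CH:1]=[CH2:4]>>CC[N:9]1[CH2:6][CH2:4][C@H:1](C)[O:8]1`

`c1ccc([N+:9](=[CH2:6])[O-:8])cc1.C[CH:1]=[CH2:4]>>C[C@@H:1]1[O:8][N:9](c2ccccc2)[CH2:6][CH2:4]1`

Read from left to right, both reactions drawn here are of one class: each is a 1,3-dipolar cycloaddition of a nitrone to an alkene.

The alkene partner and the reacting atoms are the same in both reactions. Propene, with the methyl group on C1 and C4 as its terminal methylene end, meets a nitrone in which the methylene carbon C6 is double-bonded to N9, and N9, with a formal positive charge, carries O8 with a formal negative charge. In the ethyl member and in the phenyl member alike, two bonds form: C6-C4 and O8-C1. C6-N9 drops to a single bond, and C4-C1 drops to a single bond. The drawing shows no bond that breaks. The one group that is changed stands on N9: an ethyl group in the ethyl member, a phenyl ring in the phenyl member. N9 is the middle atom of the chain of C6, N9 and O8; it forms no new bond itself, and it is next to C6 and O8, the two nitrone atoms that do. Each group is joined to N9 through one carbon atom. The products are uncharged isoxazolidines, rings of five atoms that run from N9 through C6, C4, C1 and O8 and back to N9. The methyl group stays on C1, now a stereocentre, and the ethyl or phenyl group stays on N9.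

No lower barrier is named where the two lie within 1.0 kcal/mol; both members' barriers are counted from the separated molecules; both levels use one set of geometries, optimised at B3LYP-D3(BJ)/def2-SVP; the kind of energy and the medium stay the same throughout: electronic energy, in the gas phase. Each member's transition state is the endo one; the exo paths are not compared here.

At B3LYP-D3(BJ)/def2-SVP, the ethyl member has a barrier of 9.2 kcal/mol and the phenyl member one of 4.5 kcal/mol; the phenyl member's is the lower by 4.7 kcal/mol.

At B3LYP-D3(BJ)/def2-TZVP the calculation gives 13.7 kcal/mol for the ethyl member and 8.9 kcal/mol for the phenyl member: the phenyl member has the lower barrier, by 4.8 kcal/mol.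

Between B3LYP-D3(BJ)/def2-SVP and B3LYP-D3(BJ)/def2-TZVP the two barriers move by +4.5 kcal/mol (the ethyl member) and +4.4 kcal/mol (the phenyl member); with its sign, as the phenyl member's barrier less the ethyl member's, the gap reads -4.7 kcal/mol and then -4.8 kcal/mol: a move of 0.1 kcal/mol.

Over 348 counted pairs, made of 443 reactions of this class, the median size of a barrier's move is 5.6 kcal/mol, that of a gap's move 0.5 kcal/mol; 1.0 kcal/mol or less is the move of eight gaps in ten; of the 252 pairs whose gap is called at B3LYP-D3(BJ)/def2-SVP, the order at B3LYP-D3(BJ)/def2-TZVP is the same in 223, the reverse in 2 and too close to call in 27; this pair is one of those counted.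

As for a further pair of this class, the estimate of the gap at B3LYP-D3(BJ)/def2-TZVP is the gap at B3LYP-D3(BJ)/def2-SVP, to within 1.0 kcal/mol in eight cases of ten; the barriers themselves move at least twice as far: 5.6 kcal/mol in the median against 0.5 kcal/mol; these numbers are on the change of level alone, not on how true either level is.

Here the gap moves by 0.1 kcal/mol, which is within the allowance of 1.0 kcal/mol; and the order stands: the lower barrier is the phenyl member's at B3LYP-D3(BJ)/def2-SVP and at B3LYP-D3(BJ)/def2-TZVP.

How often such an estimate holds was counted on some computed cases of the class; for further cases it may hold less often.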